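`CC/[CH:5]=[N+:4](/C)[O-:3].FC(F)(F)[CH:8]=[CH2:7]>>CC[C@@H:5]1[N:4](C)[O:3][C@@H:8](C(F)(F)F)[CH2:7]1`

`CC/[CH:5]=[N+:4](/C)[O-:3].C[Se][CH:8]=[CH2:7]>>CC[C@@H:5]1[N:4](C)[O:3][C@@H:8]([Se]C)[CH2:7]1`

The pair shown is made of two reactions of a single class: each time, from left to right as drawn, a 1,3-dipolar cycloaddition of a nitrone to an alkene.

Both reactions start from the same nitrone, with an ethyl group on C5 and a methyl group on N4; C5 is double-bonded to N4, N4 carries a positive charge, and the oxygen O3 on it carries a negative one. The second molecule on each left-hand side is an alkene whose end carbon C7 is a methylene, double-bonded to C8. Each right-hand side is a single molecule built around a five-membered ring of O3, N4, C5, C7 and C8, and every atom of the left-hand side is still there. Two bonds are new on the right: C5-C7 and O3-C8. C5-N4 drops to a single bond, and so does C7-C8. The charges on N4 and O3 are gone. The one group that is changed stands on C8: the trifluoromethyl member has it joined through carbon, the methylseleno member through selenium. On the left-hand side this group sits on C8 as an alkene carbon, directly on an atom whose bonds change. On the right-hand side it sits on that same atom, now a ring carbon bonded to O3 and C7.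

The structures of reactants and products were optimised once, at B3LYP-D3(BJ)/def2-SVP, and both levels use them; the four reaction energies are electronic energies, computed for the gas phase; right-hand side less left-hand side, taken between the separate, relaxed molecules of the two sides: that is either member's reaction energy; which member has the lower, that is the more negative, reaction energy is said only for differences above 1.0 kcal/mol.

The trifluoromethyl member's reaction energy at B3LYP-D3(BJ)/def2-SVP amounts to -31.9 kcal/mol, the methylseleno member's to -30.2 kcal/mol, so that the trifluoromethyl member lies 1.7 kcal/mol lower.

Taken at B3LYP-D3(BJ)/def2-TZVP, the reaction energy is -23.5 kcal/mol in the trifluoromethyl member's case and -23.0 kcal/mol in the methylseleno member's; with a difference of 0.5 kcal/mol no lower member is named.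

Run the methylseleno member's reaction forwards and the trifluoromethyl member's backwards, on paper: the energy of that exchange is the methylseleno member's reaction energy less the trifluoromethyl member's.

As the level changes, the trifluoromethyl member's reaction energy shifts by +8.4 kcal/mol, the methylseleno member's by +7.2 kcal/mol; the difference between the two changes by 1.2 kcal/mol, from +1.7 kcal/mol to +0.5 kcal/mol.

Within the class (542 counted pairs from 654 reactions), a reaction energy shifts by 7.4 kcal/mol in the median, a difference by 0.6 kcal/mol (sizes only); eight in ten differences change by 1.2 kcal/mol at most; ranking is possible at B3LYP-D3(BJ)/def2-SVP for 389 pairs: at B3LYP-D3(BJ)/def2-TZVP the ranking comes out the same in 358, opposite in none, too close to call in 31; this pair is one of the pairs counted for the class.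

For a pair of the class that was not counted, take the difference at B3LYP-D3(BJ)/def2-TZVP to be its value at B3LYP-D3(BJ)/def2-SVP: within 1.2 kcal/mol of that value eight times out of ten; the ranking is kept in 358 of 389 ranked pairs; for a single reaction energy the median shift is 7.4 kcal/mol: at least twice a difference's 0.6 kcal/mol; agreement between the two settings is counted; the accuracy of either level is a separate matter.

For this pair the rule is off by 1.2 kcal/mol, a miss within the 1.2 kcal/mol that covers eight pairs in ten; the trifluoromethyl member lies lower at B3LYP-D3(BJ)/def2-SVP, while at B3LYP-D3(BJ)/def2-TZVP no lower member can be named.

How often such an estimate holds was counted on some computed cases of the class; for further cases it may hold less often.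

With the geometries unchanged, a better level, ωB97M-V/def2-TZVP, gives reaction energies of -34.4 kcal/mol for the trifluoromethyl member and -33.2 kcal/mol for the methylseleno member.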